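`C[C:4](=[CH2:3])/[CH:8]=[CH:6]/Cl.CN(C)C(=O)[C:1]#[CH:2]`

I start with what hangs on the reacting atoms. C1 carries the dimethylamide group through its carbonyl carbon, and C2 carries only a hydrogen. C6 carries a chlorine. C4 carries a methyl group, and C3 is a methylene end. C8 links C4 and C6 and carries one hydrogen. The reaction as drawn is `C[C:4](=[CH2:3])/[CH:8]=[CH:6]/Cl.CN(C)C(=O)[C:1]#[CH:2]>>CN(C)C(=O)[C:1]1=[CH:2][CH2:3][C:4](C)=[CH:8][C@@H:6]1Cl`.

As drawn, from left to right, this step is a Diels-Alder reaction with an alkyne as the dienophile.

Turning an acyl group about its bond to the alkyne carbon can give more than one saddle point, and only one of them is given here, so its barrier is not shown to be the lowest; a check of eight reactions of amide, aldehyde, trifluoromethyl ketone and diester alkynes (b3lyp-d3bj with def2-svp, up to five starts each) found two to four, the two lowest about the same in height on six, close on two.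

Now I read the bonds. C3-C2 is a new bond. C6-C1 is a new bond. C4-C8 rises to a double bond. C3-C4 drops to a single bond, and C8-C6 drops to a single bond. C2-C1 goes from triple to double as drawn. The drawn product ring holds six atoms: C1, C2, C3, C4, C8 and C6.

What would one expect from these structures alone? The forecaster reasoned that the amide carbonyl on C1 would pull electron density out of the triple bond. It reasoned that the methyl group on C4 would act as a mild donor. It judged the chlorine on C6 roughly neutral overall. The forecaster thought the amide a weaker activator than an ester or a ketone because the nitrogen lone pair would compete for the carbonyl. It expected a cost for turning the diene from its extended shape into the folded shape needed for ring closure. It expected a further cost for bending a linear carbon. For the reaction energy, it reasoned that pi bonds would be traded for sigma bonds. It expected an addition to an alkyne to release more than an addition to an alkene. It expected electronic energy to make that release look even larger.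

I need a number now, and a number needs a convention: unless something else is named, barriers are counted from the separated molecules and given in electronic energy, in the gas phase, at ωB97M-V/def2-TZVP//B3LYP-D3(BJ)/def2-SVP. For this saddle point the calculation finds a barrier that comes to 18.6 kcal/mol in electronic energy above the separated molecules at ωB97M-V/def2-TZVP//B3LYP-D3(BJ)/def2-SVP in the gas phase. The blind forecast of 23.0 kcal/mol for the barrier in electronic energy above the separated molecules at ωB97M-V/def2-TZVP//B3LYP-D3(BJ)/def2-SVP in the gas phase turned out 4.4 kcal/mol too high.

Next I ask where the count starts. I commit to a second zero now. From there I get a barrier that comes to 22.3 kcal/mol in electronic energy above the complex of the two partners at ωB97M-V/def2-TZVP//B3LYP-D3(BJ)/def2-SVP in the gas phase. I also want the distance between the two zeros at the geometry's own level. Counted from the complex of the two partners the barrier in electronic energy at B3LYP-D3(BJ)/def2-SVP in the gas phase is 6.1 kcal/mol higher than counted from the separated molecules. The depth of the complex is no sharp number here: in a double-zeta basis close partners borrow each other's basis functions, and that lowers both the complex and the transition state by a few kcal/mol against the separated molecules.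

Now I hold the structures still and change only the method. Keeping the structures of the saddle point and of the minima on both sides as B3LYP-D3(BJ)/def2-SVP gave them, the barrier in electronic energy above the separated molecules in the gas phase is 10.9 kcal/mol at B3LYP-D3(BJ)/def2-SVP, 9.4 kcal/mol at PBE0-D3(BJ)/def2-SVP, 18.3 kcal/mol at ωB97X-D/6-311+G(d,p), 16.1 kcal/mol at ωB97X-D/def2-SVP and 18.6 kcal/mol at ωB97M-V/def2-TZVP. I take the shifts one at a time. Set against B3LYP-D3(BJ)/def2-SVP, PBE0-D3(BJ)/def2-SVP//B3LYP-D3(BJ)/def2-SVP lowers the barrier, counted from the separated molecules, by 1.5 kcal/mol; both barriers are in electronic energy in the gas phase. Next comes a second shift: set against B3LYP-D3(BJ)/def2-SVP, ωB97X-D/def2-SVP//B3LYP-D3(BJ)/def2-SVP raises the barrier, counted from the separated molecules, by 5.2 kcal/mol; both barriers are in electronic energy in the gas phase. And a third: set against B3LYP-D3(BJ)/def2-SVP, ωB97X-D/6-311+G(d,p)//B3LYP-D3(BJ)/def2-SVP raises the barrier, counted from the separated molecules, by 7.4 kcal/mol; both barriers are in electronic energy in the gas phase.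

I add the solvent models last. Going from the gas phase to a conductor-like polarizable continuum model of acetonitrile at B3LYP-D3(BJ)/def2-SVP, in electronic energy, moves the barrier, counted from the separated molecules, by 0.9 kcal/mol: the two values count as about the same. The other model of that solvent comes next. Going from the gas phase to the SMD (solvation model based on density) continuum model of acetonitrile at B3LYP-D3(BJ)/def2-SVP, in electronic energy, moves the barrier, counted from the separated molecules, by 0.6 kcal/mol: the two values count as about the same. Now I switch to a second solvent. Going from the gas phase to a conductor-like polarizable continuum model of toluene at B3LYP-D3(BJ)/def2-SVP, in electronic energy, moves the barrier, counted from the separated molecules, by 0.5 kcal/mol: the two values count as about the same. Its other model is the last check. Going from the gas phase to the SMD (solvation model based on density) continuum model of toluene at B3LYP-D3(BJ)/def2-SVP, in electronic energy, moves the barrier, counted from the separated molecules, by 0.5 kcal/mol: the two values count as about the same.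

That leaves where the step leads. The path has a -64.4 kcal/mol reaction energy in electronic energy between the minima at the two ends of the path at B3LYP-D3(BJ)/def2-SVP in the gas phase. It also has a -63.7 kcal/mol reaction energy in electronic energy between the minima at the two ends of the path at ωB97M-V/def2-TZVP//B3LYP-D3(BJ)/def2-SVP in the gas phase. The two sides show a -67.4 kcal/mol reaction energy in electronic energy between the separate, relaxed molecules of the two sides at ωB97M-V/def2-TZVP//B3LYP-D3(BJ)/def2-SVP in the gas phase. The blind forecast of -50.0 kcal/mol for the reaction energy in electronic energy between the separate, relaxed molecules of the two sides at ωB97M-V/def2-TZVP//B3LYP-D3(BJ)/def2-SVP in the gas phase turned out 17.4 kcal/mol too high.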